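`C[Si-:5](C)[S@@H+:2]Cc1ccccc1Cl`

Si5 carries two methyl groups and a formal negative charge, and S2, bonded to it, carries H2, a formal positive charge and a benzyl group whose ring bears a chlorine on the carbon next to the methylene: `C[Si-:5](C)[S@@H+:2]Cc1ccccc1Cl>>C[SiH:5](C)[S:2]Cc1ccccc1Cl`. The step drawn here, read from left to right, is a shift of a hydrogen from sulfur to silicon in the Lewis adduct of a silylene with a single thiol molecule, the second half of the insertion into the S-H bond, computed in the gas phase. Reading the two sides against each other, we see that Si5-H2 forms and S2-H2 breaks, while Si5 and S2 stay joined and both formal charges are gone on the right. So H2 has to pass from one neighbouring atom to the other.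

Alongside lengths we will use bond orders and charges, and the bond orders are of Wiberg's kind, in the IAO basis and the charges are IAO charges. What is open for us? How far has H2 travelled at the saddle point, and which of the two bonds has come further there? Which way does charge move as H2 crosses?

Let us take the lengths first. Our two yardsticks are S2-H2 measuring 1.35 Å at the reactant end of the path and Si5-H2 measuring 1.49 Å at the product end of the path. Against these, the calculation finds 1.72 Å for Si5-H2 and 1.59 Å for S2-H2 at the transition state. Now the bond orders, and we read off Si5-H2 with a bond order of 0.48 and S2-H2 with a bond order of 0.48. Si5-H2 stands at 53% of its change in bond order, and S2-H2 stands at 52% of its change in bond order. At the transition state, Si5-H2 and S2-H2 are about equally far along. Where does that place the saddle point on the path? This is a central transition state, and the path has a single stage.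

On to the charges, taking one atom at a time. For the silicon we compare 0.28 e on Si5 at the reactant end of the path with 0.52 e on Si5 at the transition state. For the sulfur the pair is 0.16 e on S2 at the reactant end of the path and -0.08 e on S2 at the transition state. For the migrating atom we have 0.10 e on H2 at the reactant end of the path and 0.06 e on H2 at the transition state.

How high is the pass, and where does the step end? Here the level is B3LYP-D3(BJ)/def2-SVP in the gas phase, energies are told in electronic energy and a barrier is measured from the minimum at the reactant end of the path, save where something else is named. For the pass, the calculation gives an 8.0 kcal/mol barrier at B3LYP-D3(BJ)/def2-SVP in the gas phase, in electronic energy, above the minimum at the reactant end of the path. The step ends with a -55.5 kcal/mol reaction energy at B3LYP-D3(BJ)/def2-SVP in the gas phase, in electronic energy, between the minima at the two ends of the path.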